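In `CC[C:9]#[N+:5][CH2-:8].C1CC1[N:3]=[CH2:6]>>CC[C:9]1=[N:5][CH2:8][N:3](C2CC2)[CH2:6]1` two bonds have to be made, C9-C6 and C8-N3, none has to be broken outright, and C6-N3 drops to a single bond. As drawn, from left to right, this step is a 1,3-dipolar cycloaddition of a nitrile ylide to an imine. On the left stand two molecules. The nitrile ylide is a chain of three heavy atoms at its reacting end: C8, a methylene carbon with a formal negative charge; N5 in the middle, with a formal positive charge; and C9, joined to N5 by a triple bond and carrying an ethyl group. The imine has a double bond between N3 and C6; C6 is a methylene carbon and N3 carries a cyclopropyl group. On the right stands one neutral molecule with a five-membered ring of C9, N5, C8, N3 and C6. C9 and N5 are joined there by a double bond, and C9 keeps its ethyl group. C8 stands between the two ring nitrogens. N3 has three carbon neighbours: C6, C8 and the cyclopropyl carbon. Neither formal charge remains on the product side. By reaction energy is meant the difference between the separate, relaxed molecules of the two sides; the comparison is of electronic energies in the gas phase; one set of geometries, optimised at B3LYP-D3(BJ)/def2-SVP, serves both levels. For this step the calculation gives a reaction energy of -57.5 kcal/mol at B3LYP/def2-SVP and of -63.7 kcal/mol at B3LYP-D3(BJ)/def2-SVP, a shift of -6.2 kcal/mol. Among the 45 steps counted for this class, the same change of level shifts the reaction energy by -6.8 kcal/mol in the median, by -8.8 kcal/mol to -5.6 kcal/mol in eight of ten; this step, one of those counted, lies inside that span. On a further step of the class, the estimate of the reaction energy at B3LYP-D3(BJ)/def2-SVP is the value at B3LYP/def2-SVP less 6.8 kcal/mol; 2.0 kcal/mol is the margin, as far as that span reaches from the median; it is the shift's spread that the margin measures: how near either level comes to the true value is another matter. On this step: -57.5 kcal/mol less 6.8 kcal/mol gives -64.3 kcal/mol; at B3LYP-D3(BJ)/def2-SVP the calculation gives -63.7 kcal/mol; the difference, 0.6 kcal/mol, is inside the margin.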